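`CS[C:7](=[S:9])[O:5][c:4]1ccccc1C(=O)C(F)(F)F>>CS[C:7]([S:9][c:4]1ccccc1C(=O)C(F)(F)F)=[O:5]`

`COc1cccc[c:4]1[O:5][C:7](SC)=[S:9]>>COc1cccc[c:4]1[S:9][C:7](SC)=[O:5]`

Read from left to right, both reactions drawn here are of one class: each is a 1,3 shift of an aryl group from oxygen to sulfur in O-aryl thiono compounds.

Both reactions share one skeleton: a benzene ring whose carbon C4 is joined to oxygen O5, and O5 is joined in turn to the thiocarbonyl carbon C7. C7 carries sulfur S9 by a double bond and also bears a methylsulfanyl group. Each reactant is thus an aryl methyl dithiocarbonate with its aryl group on oxygen. In both members the bond C4-S9 forms and the bond C4-O5 breaks. O5-C7 rises to a double bond, and C7-S9 drops to a single bond. The methylsulfanyl group stays on C7.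

The one group that is changed stands on the ring carbon next to C4. In the trifluoroacetyl member, that ring carbon bears a carbonyl group whose carbon also carries a trifluoromethyl group. In the methoxy member, the same ring carbon bears an oxygen atom with a methyl group on it. The changed group therefore sits next to a reacting atom, and neither it nor the ring carbon that holds it is drawn with a bond that forms or breaks.

Each product has its aryl group on S9, with C7 now a carbonyl carbon doubly bonded to O5 and flanked by two sulfur atoms. The trifluoroacetyl member's product keeps its trifluoroacetyl group, and the methoxy member's product keeps its methoxy group.

Either member's barrier starts from the reactant at its lowest located minimum; which barrier is the lower is said only for gaps over 1.0 kcal/mol; the geometries come from B3LYP-D3(BJ)/def2-SVP for both kinds of energy, the harmonic frequencies from the same level; the level B3LYP-D3(BJ)/def2-SVP and the gas phase apply to every barrier here; the free energies are for 298.15 K, each molecule taken as an ideal gas at 1 atm.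

In electronic energy the calculation gives 36.7 kcal/mol for the trifluoroacetyl member and 41.5 kcal/mol for the methoxy member: the two lie 4.8 kcal/mol apart, and the trifluoroacetyl member has the lower barrier.

In free energy one finds a barrier of 35.4 kcal/mol for the trifluoroacetyl member and of 40.6 kcal/mol for the methoxy member, a gap of 5.2 kcal/mol with the trifluoroacetyl member as the lower.

The change from electronic energy to free energy moves the trifluoroacetyl member's barrier by -1.3 kcal/mol and the methoxy member's by -0.9 kcal/mol; the gap between the two, counted as the methoxy member's barrier less the trifluoroacetyl member's, changes from +4.8 kcal/mol to +5.2 kcal/mol, by 0.4 kcal/mol.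

With 43 pairs of 48 reactions of this class counted, the sizes of the moves have these medians: 1.2 kcal/mol for a barrier, 0.3 kcal/mol for a gap; for eight of ten gaps the move is 0.5 kcal/mol or less; the order that is called in electronic energy, in 13 pairs, stands in free energy in 12, is turned round in none and is too close to call in 1; this pair is one of those counted.

If a further pair of this class is in question, the gap in free energy is usually found within 0.5 kcal/mol of the gap in electronic energy; against a gap's 0.3 kcal/mol, a barrier's own median move is 1.2 kcal/mol: twice as much or more; these numbers leave aside how near the harmonic treatment comes to the truth.

Worked on this pair: a move of 0.4 kcal/mol, within the allowance of 0.5 kcal/mol; the order of the two holds, with the trifluoroacetyl member the lower in electronic energy as in free energy.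

How often such an estimate holds was counted on some computed cases of the class; for further cases it may hold less often.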